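Read off `[C-:2]#[O+:6].C=C[C:1](=O)[N:8](N)O>>C=C[C:1](=O)[C:2](=[O:6])[N:8](N)O`, the bonds to make are C1-C2 and N8-C2, and the bond to break is N8-C1. The bonds that change in this step: a carbon-carbon bond forms, a carbon-nitrogen bond forms, a carbon-nitrogen bond breaks and a carbon-oxygen triple bond becomes a double bond; the members of its class, steps that start from two molecules, drawn from a public data set and recomputed here, share this pattern. For the class it counts which bonds change and which of them share an atom, nothing else in the molecules; no member has more than 10 non-hydrogen atoms.

The first molecule is carbon monoxide, `[C-:2]#[O+:6]`, with a formal negative charge on C2 and a formal positive charge on O6. The second, `C=C[C:1](=O)[N:8](N)O`, is built around C1, a carbonyl carbon that carries a vinyl group and N8. The vinyl group stands on C1 through its inner carbon, and its outer end is a methylene. N8-C1 is the single bond between that carbonyl carbon and a nitrogen. N8 carries two further substituents, an amino group and a hydroxyl group, and neither C1 nor N8 bears a hydrogen. At the saddle point C1, C2 and N8 form a three-membered ring of reacting atoms, and O6 lies outside that ring. In the product, `C=C[C:1](=O)[C:2](=[O:6])[N:8](N)O`, C2 is the new link between C1 and N8. C1 now bears C2 where it bore N8, N8 bears C2 where it bore C1, and C2 bears O6 as a carbonyl oxygen. The formal charges of carbon monoxide are gone, and C1 and C2 stand as two adjacent carbonyl carbons.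

Gas phase, electronic energies, barriers from the separated molecules; the geometries come from B3LYP-D3(BJ)/def2-SVP. From M06-2X/def2-TZVP to ωB97M-V/def2-TZVP this step's barrier goes from 57.3 kcal/mol to 57.1 kcal/mol: by -0.2 kcal/mol. That move has a median of +0.5 kcal/mol in its class (68 steps computed alike) and runs from -0.4 kcal/mol to +1.3 kcal/mol in eight of ten: this step lies inside that span. A small median move, +0.5 kcal/mol: what counts on a next step of this class computed alike is the allowance, 0.9 kcal/mol around the barrier at M06-2X/def2-TZVP with the median added: it held in eight of ten or more of these steps. With nothing added this step's barrier at M06-2X/def2-TZVP lies 0.2 kcal/mol from the one at ωB97M-V/def2-TZVP; the class's median brings it to 57.8 kcal/mol, which is 0.7 kcal/mol off: within the allowance; on this step the median added makes the miss larger, not smaller. This step is one of the 68 steps counted.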